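`O=C[C@H]1[C@H](C(F)(F)F)[C@H:5]2[N:1]=[N:3][C@@H:7]1[CH:8]=[N:6]2>>O=C[C@H]1[C@H](C(F)(F)F)[CH:5]=[N:6][CH:8]=[CH:7]1.[N:3]#[N:1]`

`CC[C@@H]1[C@@H](C=O)[C@@H:7]2[CH:8]=[N:6][C@H:5]1[N:1]=[N:3]2>>CC[C@@H]1[C@@H](C=O)[CH:7]=[CH:8][N:6]=[CH:5]1.[N:3]#[N:1]`

The pair shown is made of two reactions of a single class: each time, from left to right as drawn, a retro-Diels-Alder loss of dinitrogen from the bridged adduct of an azine and an alkene or allene.

One group is swapped between these two reactants: a trifluoromethyl group in the trifluoromethyl member, an ethyl group in the ethyl member, on the same ring carbon. On the left-hand side of each reaction stands one bridged molecule. C5 and C7 are its bridgeheads, and three bridges link them: N1 and N3, double-bonded to each other; C8 and N6, also double-bonded to each other; and two unlabelled ring carbons, one of which carries the swapped group. On the right-hand side stand two molecules: a six-membered ring with one nitrogen in it, and dinitrogen.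

In both members, C7-N3 and N1-C5 break, and neither bond is present on the right-hand side. C5-N6 rises to a double bond, C7-C8 rises to a double bond, and N6-C8 drops to a single bond. N3-N1 rises to a triple bond, and this pair of atoms is the dinitrogen.

The swapped group sits on none of these atoms. Its ring carbon is bonded to C5 on both sides, which puts the group next to C5. One ring carbon separates its carbon from C7.

The four reaction energies are computed at B3LYP-D3(BJ)/def2-SVP for the gas phase; the four numbers rest on the structures optimised at B3LYP-D3(BJ)/def2-SVP, on which the harmonic frequencies are computed at the same level; either member's reaction energy is a difference between the separate, relaxed molecules of the two sides: right-hand side less left-hand side; which member has the lower, that is the more negative, reaction energy is said only for differences above 1.0 kcal/mol; the conditions behind a free energy are an ideal gas at 1 atm for each molecule, and 298.15 K; one molecule ends as two in both reactions: translation and rotation are gained at the cost of vibration, a gain of entropy that the free energy counts and the electronic energy does not.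

Taken in electronic energy, the reaction energy is -31.4 kcal/mol in the trifluoromethyl member's case and -30.3 kcal/mol in the ethyl member's: the trifluoromethyl member is lower in reaction energy by 1.1 kcal/mol.

The trifluoromethyl member has a reaction energy of -46.8 kcal/mol in free energy, the ethyl member one of -45.5 kcal/mol, so that the trifluoromethyl member lies 1.3 kcal/mol lower.

On paper, the ethyl member's reaction forwards and the trifluoromethyl member's backwards add up to an exchange, whose energy is the ethyl member's reaction energy less the trifluoromethyl member's.

As the kind of energy changes, the trifluoromethyl member's reaction energy shifts by -15.4 kcal/mol, the ethyl member's by -15.2 kcal/mol; with its sign, the difference is +1.1 kcal/mol before and +1.3 kcal/mol after the change, 0.2 kcal/mol apart.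

The count for this class covers 416 pairs built from 385 reactions: this change of the kind of energy shifts a reaction energy by 15.3 kcal/mol and the difference within a pair by 0.2 kcal/mol, median sizes; in eight pairs out of ten the difference changes by at most 0.4 kcal/mol; a lower member is named in electronic energy in 191 pairs; in free energy that member stays lower in 174, gives way in none, and the call is too close in 17; this pair was itself counted for the class.

If a further pair from the class is to be judged, take the difference as it stands in electronic energy and use that value in free energy: eight pairs out of ten stay within 0.4 kcal/mol; in 174 of the 191 ranked pairs the lower member stays the same; for a single reaction energy the median shift is 15.3 kcal/mol: at least twice a difference's 0.2 kcal/mol; what is measured is the change of the kind of energy, not the error of the harmonic treatment.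

This pair's own difference changes by 0.2 kcal/mol between the two settings, within the rule's 0.4 kcal/mol; the trifluoromethyl member stays the lower member, in electronic energy and in free energy.

How often such an estimate holds was counted on some computed cases of the class; for further cases it may hold less often.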